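At the reactant end of the path, before any bond has started to change, there is one open chain of five carbons with a nitro group on it, `O=[N+]([O-])[C:4](=[CH2:2])/[CH:6]=[CH:8]\[CH3:7]`, and the other end of the path holds `O=[N+]([O-])/[C:4]([CH3:2])=[CH:6]/[CH:8]=[CH2:7]`. The step drawn here, read from left to right, is a [1,5]-sigmatropic hydrogen shift.

What is the starting molecule? Its chain runs C2, C4, C6, C8, C7. C2 is a terminal methylene carbon, joined by a double bond to C4. C4 is joined by a single bond to C6, C6 by a double bond to C8, and C8 by a single bond to C7. C7 is a methyl carbon, and H7 is one of its three hydrogens. The molecule is a diene with a methyl group at one end of its four-carbon unit. As drawn, C4 and C7 stand on the same side of the double bond between C6 and C8.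

What is the product? The five carbons keep their order, and the nitro group stays on C4. C2 is now the methyl carbon, with the former H7 as one of its three hydrogens, and C7 is now a terminal methylene carbon. The double bonds lie between C4 and C6 and between C8 and C7, so the product is a diene too. As drawn, the nitro group and C8 stand on opposite sides of the double bond between C4 and C6.

Which bonds form and which break? One forms, H7-C2, and one breaks, H7-C7, so H7 passes from one end of the chain to the other.

What happens to the carbon-carbon bonds between those two ends? C7-C8 rises to a double bond and C6-C4 rises to a double bond. C8-C6 drops to a single bond and C4-C2 drops to a single bond.

What do the reacting atoms bear? C2, which takes up H7, carries two hydrogens in the reactant, and its neighbour C4 carries the nitro group. C7, which gives up H7, carries two other hydrogens, and its neighbour C8 carries one hydrogen. C6 also carries one hydrogen. The nitro group is the one substituent on the chain apart from the methyl carbon itself, with a formal positive charge on its nitrogen and a formal negative charge on one oxygen.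

At B3LYP-D3(BJ)/def2-SVP in the gas phase: electronic energies, counted from the minimum at the reactant end of the path; a bond's progress is the share made of its change in Wiberg bond order between the path's two ends. 31.4 kcal/mol up to the saddle point, -2.3 kcal/mol from end to end of the path. At the saddle point H7-C2 measures 1.43 Å (bond order 0.46) and H7-C7 measures 1.42 Å (bond order 0.47).

At the saddle point the two forming and breaking bonds have come 50% of their way on the mean; its class, 508 steps computed alike, has a median of 49%, with eight of ten from 47% to 51%: this step lies at the upper edge of that span, within a point of its end. Halved at the median of their reaction energies, -3.4 kcal/mol, these steps show a median of 49% at the saddle points of the half with the lower reaction energies and of 50% in the other half: within a point of each other: in this class the two halves do not part; this step is of the half with the higher reaction energies. Its class beside two others computed alike, in the order of their median reaction energies; each gives that median and the median of how far the bonds have come at the saddle points: a 1,3-dipolar cycloaddition of an azide to an alkyne, 145 steps: -66.6 kcal/mol, 22%; a loss of carbon dioxide from a beta-lactone ([2+2] cycloreversion to an alkene), 142 steps: -14.7 kcal/mol, 59%; this step's class, 508 steps: -3.4 kcal/mol, 49%. A next step of this step's class has 2 points to allow for around the class's median: eight of ten or more of its steps keep within that.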